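The forecaster could see the drawn structures, the bonds that change, the level, the medium and the question put to it. It could see no number of the calculation. The reaction as drawn is `O=[c:2]1[o:7][c:5](C2OCCO2)[n:8][n:3]1C1CC1>>O=[C:2]=[O:7].C1COC([C:5]#[N+:8][N-:3]C2CC2)O1`. The step drawn here, read from left to right, is a loss of carbon dioxide from a 1,3,4-oxadiazol-2(3H)-one to a nitrile imine. The reactant holds a five-membered ring with a dioxolane ring and a cyclopropyl group as substituents. Read around the ring, the atoms are C2, O7, C5, N8 and N3. C2 carries the exocyclic oxygen, C5 the dioxolane ring and N3 the cyclopropyl group. Two bonds break, C5-O7 and N3-C2. C2 departs with O7 and the exocyclic oxygen as carbon dioxide, and C5, N8 and N3 remain as the nitrile imine with the dioxolane ring and the cyclopropyl group still attached.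

The forecaster reasoned that the two ring bonds would not loosen evenly. It argued, mistakenly, that the dioxolane oxygens could donate into an electron-poor C5; a saturated CH lies in between, and they instead withdraw inductively from C5. It reasoned that N8 should support a nitrilium-like cation at that carbon, and it thought that the O7-C2-N3 unit should hold the matching anion well. C5-O7 should therefore loosen with the least penalty. The forecaster judged N3-C2 to be an amide-type bond strengthened by lone-pair donation from nitrogen into the carbonyl. Such a bond should trail behind C5-O7. The forecaster expected a strongly stretched C5-O7 at the transition state and a moderately elongated N3-C2. The forecaster pictured a central transition state, with one bond strongly stretched and the other still partly intact. The forecaster weighed the ring stabilisation that would be lost and the high-energy dipole against the very stable leaving fragment. It concluded that the barrier should be of the size that ring fragmentations of this kind would need.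

The optimised reactant has C5-O7 measuring 1.36 Å at the reactant end of the path and N3-C2 measuring 1.37 Å. The path has a single stage, and its saddle point has a single imaginary frequency of 250i cm-1. The optimised saddle point has C5-O7 measuring 2.45 Å at the transition state. The forecast of 2.05 Å for C5-O7 was 0.40 Å too short. The other breaking bond appears as N3-C2 measuring 1.67 Å. The forecast of 1.70 Å for N3-C2 was 0.03 Å too long, which counts as a hit. The motion across the saddle point divides between the ring bonds: C5-O7 makes up 75% of the stretching of the two breaking bonds in the imaginary mode, and N3-C2 makes up 25% of the stretching of the two breaking bonds in the imaginary mode.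

The state of the bonds at that point comes next. By bond order is meant the Wiberg bond order in the IAO basis, by charge the IAO charge, at B3LYP-D3(BJ)/def2-SVP. The two breaking bonds show a bond order of 0.13 for C5-O7 at the transition state and a bond order of 0.60 for N3-C2. Elsewhere in the ring the structure has a bond order of 2.17 for C5-N8, a bond order of 1.33 for N8-N3 and a bond order of 1.57 for C2-O7. C5-O7 has covered 88% of the way to its product bond order, and N3-C2 has covered 48% of the way to its product bond order. On average the two breaking bonds stand at 68% of their change in bond order, and the structure has a synchronicity of 0.71 at the transition state. The blind forecast that the transition state would be central does not hold: the saddle point is late.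

Last comes the energy of the step. Unless something else is named, barriers are counted from the minimum at the reactant end of the path and given in electronic energy, in the gas phase, at ωB97M-V/def2-TZVP//B3LYP-D3(BJ)/def2-SVP. The calculation gives a reaction energy of 45.7 kcal/mol between the minima at the two ends of the path, in electronic energy at ωB97M-V/def2-TZVP//B3LYP-D3(BJ)/def2-SVP in the gas phase. For the climb itself, as computed, on the geometries optimised at B3LYP-D3(BJ)/def2-SVP, the saddle point's and those of the minima on both sides, the barrier in electronic energy above the minimum at the reactant end of the path in the gas phase comes to 54.6 kcal/mol at B3LYP-D3(BJ)/def2-SVP, 56.1 kcal/mol at B3LYP/6-31G(d), 55.4 kcal/mol at B3LYP-D3(BJ)/6-31G(d), 60.8 kcal/mol at M06-2X/def2-TZVP and 61.2 kcal/mol at ωB97M-V/def2-TZVP. The blind forecast of 33.0 kcal/mol for the barrier in electronic energy above the minimum at the reactant end of the path at ωB97M-V/def2-TZVP//B3LYP-D3(BJ)/def2-SVP in the gas phase was 28.2 kcal/mol too low.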